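Where along its path does the saddle point of this step lie, and does the step go with the rest of its class?

Let us stand at the reactant end of the path, where no bond has started to change, and write the whole step down: `O=[N+]([O-])c1ccc([C:3]2=[CH:1][C@@:11]3(Cl)[C:7](=O)[O:10][C@@H:4]2[CH:9]=[CH:5]3)cc1>>O=[C:7]=[O:10].O=[N+]([O-])c1ccc(-[c:3]2[cH:4][cH:9][cH:5][c:11](Cl)[cH:1]2)cc1`. As drawn, from left to right, this step is a retro-Diels-Alder loss of carbon dioxide from the bicyclic adduct of a 2-pyrone and an alkyne.

Take the reactant `O=[C:7]1[O:10][C@@H:4]2[CH:9]=[CH:5][C@@:11]1(Cl)[CH:1]=[C:3]2c1ccc([N+](=O)[O-])cc1` atom by atom. Two bridgehead atoms, C11 and C4, anchor its cage, and three bridges of two atoms each run between them. One bridge is C1 and C3, joined by a double bond. Another is C5 and C9, also joined by a double bond. The third is C7 and O10: a carbonyl carbon and the oxygen that links it to C4. Each pair of bridges closes a six-membered ring with the two bridgeheads.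

Now the groups at the reacting atoms. C11 carries a chlorine atom beside its bonds to C1, C5 and C7. C4 carries a hydrogen atom and has C3, C9 and O10 as neighbours. C7 keeps its carbonyl oxygen. Next to C4 stands C3, which bears the para-nitrophenyl group. Next to C11 stands C1, which bears a hydrogen atom, and C5 and C9 each bear one as well.

What has to happen between the two ends? Two bonds break: C11-C7 and C4-O10. These are the two single bonds that hold the third bridge to the bridgeheads. No bond forms between atoms that were unbonded. With both gone, C7 and O10 leave as one molecule, `O=[C:7]=[O:10]`, and O10-C7 rises to a double bond.

The six carbons that remain, C1, C3, C4, C9, C5 and C11, already form one six-membered ring in the reactant, and in `O=[N+]([O-])c1ccc(-[c:3]2[cH:4][cH:9][cH:5][c:11](Cl)[cH:1]2)cc1` they stand as a benzene ring. The double bonds C1-C3 and C5-C9 become bonds of that benzene ring, as do the single bonds C11-C1, C11-C5, C9-C4 and C4-C3. The chlorine stays on C11 and the nitrophenyl group stays on C3, so the two substituted carbons stand meta to one another, with C1 between them. The nitro group and its phenyl ring take no part in the bond changes as drawn.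

Energies are electronic, at B3LYP-D3(BJ)/def2-SVP in the gas phase, counted from the minimum at the reactant end of the path; how far a bond has come means the share made of its change in Wiberg bond order between the path's two ends. The step has a barrier of 14.3 kcal/mol and a reaction energy of -57.8 kcal/mol. The saddle point in numbers: C11-C7 1.84 Å (bond order 0.56) and C4-O10 1.86 Å (bond order 0.49). The 372 steps of its class, computed alike, have a median of 39% for how far the two breaking bonds have come at the saddle point, and eight of ten lie between 36% and 41%; here it is 40% on the mean: this step lies at the upper edge of that span, within a point of its end. Cut in two at their median reaction energy, -53.4 kcal/mol, these steps stand so: the more downhill half has its saddle points at a median of 39%, the other half at 39%: within a point of each other: in this class the two halves do not part; this step is of the more downhill half. Three classes, computed alike and ordered by their median reaction energies, each with that median and, behind it, the median of how far the bonds have come at its saddle points: this step's class, 372 steps: -53.4 kcal/mol, 39%; a 1,3-dipolar cycloaddition of a nitrile oxide to an alkene, 1,493 steps: -34.6 kcal/mol, 26%; a 1,3-dipolar cycloaddition of a nitrone to a carbonyl group, 35 steps: -6.6 kcal/mol, 47%. Over the steps of this step's class the bond in C11-C7's place is the further along at the saddle point in 0 of every 100, the one in C4-O10's place in 83; in 17 the two are level or no call can be made; for this step no call can be made. Eight of ten or more of the steps of this step's class keep within 3 points of its median; allow for as much on a next step of the class. At the more reliable ωB97M-V/def2-TZVP the median reaction energy for the 1,3-dipolar cycloaddition of a nitrile oxide to an alkene would be about -45 kcal/mol in place of -34.6 kcal/mol.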